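Before any energy, look at what sits on the reacting atoms. In `CC[c:7]1o[cH:2][cH:5][cH:3]1` an ethyl group stands on C7, beside the ring oxygen, and C2, the other neighbour of that oxygen, carries hydrogen. In `CC/[CH:6]=[N:4]/C` C6 carries an ethyl group and hydrogen, and N4 carries a methyl group. The whole step is drawn as `CC[c:7]1o[cH:2][cH:5][cH:3]1.CC/[CH:6]=[N:4]/C>>CC[C@@:7]12O[C@@H:2]([CH:5]=[CH:3]1)[C@@H:6](CC)[N:4]2C`. The step drawn here, read from left to right, is a hetero-Diels-Alder reaction of a diene with a heterodienophile. Two bonds must form, C2-C6 and C7-N4. C6-N4 drops to a single bond, and in the ring C5-C3 rises to a double bond.

What could be said from these structures alone? The forecaster reasoned that disrupting the aromatic furan ring should cost energy. It thought the orbital interaction between the furan and an imine with only mildly donating groups would be weak. The forecaster judged that the fully substituted carbon formed at C7 should add to the cost. For the end of the step, the forecaster reasoned that two new sigma bonds should repay the lost ring stabilisation and the lost pi bonds, though by less than in an all-carbon cycloaddition.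

How high is the barrier, then? That question has no answer until its terms are fixed. Here the level is ωB97M-V/def2-TZVP//B3LYP-D3(BJ)/def2-SVP in the gas phase, energies are told in electronic energy and a barrier is measured from the separated molecules, save where something else is named. The calculation gives a 31.2 kcal/mol barrier at ωB97M-V/def2-TZVP//B3LYP-D3(BJ)/def2-SVP in the gas phase, in electronic energy, above the separated molecules. The blind forecast of 32.0 kcal/mol for the barrier in electronic energy above the separated molecules at ωB97M-V/def2-TZVP//B3LYP-D3(BJ)/def2-SVP in the gas phase was 0.8 kcal/mol too high, which counts as a hit.

Where else could the count begin? The partners also form a complex at the reactant end of the path, and that minimum yields a 35.6 kcal/mol barrier at ωB97M-V/def2-TZVP//B3LYP-D3(BJ)/def2-SVP in the gas phase, in electronic energy, above the complex of the two partners. How far apart do the two zeros lie on the level of the geometries? Counted from the complex of the two partners the barrier in electronic energy at B3LYP-D3(BJ)/def2-SVP in the gas phase is 6.0 kcal/mol higher than counted from the separated molecules. One caution: in a basis of this size each partner borrows the other's basis functions once the two are close, which lowers the complex and the transition state by a few kcal/mol against the separated molecules (basis-set superposition).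

The next thing to ask about is the method itself. What happens when the structures stay fixed and only the energy evaluation changes? One set of structures, the saddle point and the minima on both sides as optimised at B3LYP-D3(BJ)/def2-SVP, gives a barrier in electronic energy above the separated molecules in the gas phase of 28.5 kcal/mol at B3LYP-D3(BJ)/def2-SVP, 37.2 kcal/mol at B3LYP/6-31G(d), 25.4 kcal/mol at PBE0-D3(BJ)/def2-SVP, 29.9 kcal/mol at ωB97X-D/def2-SVP and 31.2 kcal/mol at ωB97M-V/def2-TZVP. Each step away from the level of the geometries can be read on its own. From B3LYP-D3(BJ)/def2-SVP to B3LYP/6-31G(d)//B3LYP-D3(BJ)/def2-SVP the barrier, counted from the separated molecules, rises by 8.7 kcal/mol; both barriers are in electronic energy in the gas phase. Next, from B3LYP-D3(BJ)/def2-SVP to PBE0-D3(BJ)/def2-SVP//B3LYP-D3(BJ)/def2-SVP the barrier, counted from the separated molecules, falls by 3.1 kcal/mol; both barriers are in electronic energy in the gas phase. Last, from B3LYP-D3(BJ)/def2-SVP to ωB97X-D/def2-SVP//B3LYP-D3(BJ)/def2-SVP the barrier, counted from the separated molecules, rises by 1.4 kcal/mol; both barriers are in electronic energy in the gas phase.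

Where does the step lead? The path has a 2.3 kcal/mol reaction energy at ωB97M-V/def2-TZVP//B3LYP-D3(BJ)/def2-SVP in the gas phase, in electronic energy, between the minima at the two ends of the path. It also has an 8.6 kcal/mol reaction energy at B3LYP-D3(BJ)/def2-SVP in the gas phase, in electronic energy, between the minima at the two ends of the path. The step has a -2.0 kcal/mol reaction energy at ωB97M-V/def2-TZVP//B3LYP-D3(BJ)/def2-SVP in the gas phase, in electronic energy, between the separate, relaxed molecules of the two sides. The blind forecast of -6.0 kcal/mol for the reaction energy in electronic energy between the separate, relaxed molecules of the two sides at ωB97M-V/def2-TZVP//B3LYP-D3(BJ)/def2-SVP in the gas phase was 4.0 kcal/mol too low.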